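The forecaster had the drawing and the list of bonds that change, and it saw no number from the calculation. The drawing is this: `c12cc(O)c(c3CC[C@@H](c32)C[N:1](CCC[CH2:8][Br:6])C[C@@H]1c1ccccc1)O>>c12c3[C@H](CCc3c(c(O)c2)O)C[N+:1]2([CH2:8]CCC2)C[C@@H]1c1ccccc1.[Br-:6]`

The step is a displacement of bromide by an amine of the same chain, which closes a ring.

N1 belongs to a fused ring framework and carries a chain of four carbons, with Br6 on C8 at the far tip. N1-C8 forms and C8-Br6 breaks, so a five-membered ring closes on N1. The neutral reactant gives a cation with its positive charge on N1, plus bromide.

The forecaster reasoned that two neutral groups would become a cation and an anion in the gas phase. It thought the only stabilization would be the attraction between the ammonium center and the departing bromide. The forecaster judged the step to be costly for that reason. It reasoned that the tether would keep the approach bent and that this bend would cost some energy. The forecaster thought that branching and the neighboring phenyl group would hamper the attack of N1. It judged that the alkyl groups on N1 would help carry the positive charge. The forecaster expected bromide to be a good leaving group that would lower the barrier. The forecaster concluded that the transition state should be late. It expected C8-Br6 to be stretched beyond its normal length. It also expected N1-C8 to be longer than a finished bond, and it thought ring constraint and the surroundings of N1 would be the reason.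

Now for the calculation, and how high the climb is. The zero is the path's first minimum, with gas-phase electronic energy. The source of structures and energies is OrbMol v2, a neural network potential.

The step comes out with a 23.1 kcal/mol barrier. The blind guess of 26.0 kcal/mol for the barrier turned out 2.9 kcal/mol too high. Next comes a reaction energy of -1.5 kcal/mol, from start to end of the path, where the products remain together as an ion pair. The barrier rests on a single starting conformer.

What do the two changing bonds look like at the top of the climb? The Wiberg bond orders stem from GFN2-xTB. The saddle point shows N1-C8 with a bond order of 0.35 in the transition structure and C8-Br6 with a bond order of 0.53. By these bond orders, the transition state lies earlier than the late one the forecaster expected.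

The lengths come next, for the new bond to begin with. The calculation shows N1-C8 at 1.52 Å in the path's last minimum, set beside N1-C8 measuring 2.01 Å in the transition structure. The forecast of 2.05 Å for N1-C8 was 0.04 Å too long.

The bond to bromine is the other one to read. The optimised structures have C8-Br6 of length 1.95 Å at the path's start, set beside C8-Br6 measuring 2.52 Å at the saddle point. The guess of 2.60 Å for C8-Br6 lay 0.08 Å too long. The potential mimics ωB97M-V/def2-TZVPD.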